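`C=[CH:6][C:1]1(N)O[CH:7]1[CH3:3]`

Let me start from the bonds. Three bonds break: C3-H3, C6-H6 and C1-C7. One bond forms: H6-H3. That is all I need to take `C=[CH:6][C:1]1(N)O[CH:7]1[CH3:3]` to `C=[C:6]=[C:1](N)O[CH:7]=[CH2:3]` and `[H][H]`.

I read the reactant. C1 and C7 share a ring of three atoms with an oxygen. C1 also carries the amino group and the vinyl carbon C6. C7 carries the methyl carbon C3. H6 stands on C6, H3 on C3.

Now I move the pieces. H6 and H3 leave their carbons and join each other as dihydrogen. C1-C7 breaks, so the small ring opens and the oxygen stays as a bridge from C1 to C7. C7-C3 rises to a double bond. C1-C6 rises to a double bond. C6 already has a double bond to the terminal methylene, so it ends up with two double bonds.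

At the saddle point the reacting atoms form a ring of six atoms: C1, C6, H6, H3, C3, C7. I commit to that picture.

The saddle point and the minima on both sides were optimised at B3LYP-D3(BJ)/def2-SVP; the other levels are single points on those geometries. How high is the barrier at each level? How does the reaction energy come out? By how much does each number differ from that of the geometry's own level?

One convention before any energy: unless something else is named, an energy here is an electronic energy at B3LYP-D3(BJ)/def2-SVP in the gas phase, and a barrier is counted from the minimum at the reactant end of the path.

The barriers come next: on the geometries optimised at B3LYP-D3(BJ)/def2-SVP, the saddle point's and those of the minima on both sides, the barrier in electronic energy above the minimum at the reactant end of the path in the gas phase comes to 81.7 kcal/mol at B3LYP-D3(BJ)/def2-SVP, 83.3 kcal/mol at B3LYP/def2-SVP and 94.0 kcal/mol at M06-2X/def2-TZVP.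

Now the reaction energies. The geometry's own level yields a 43.2 kcal/mol reaction energy in electronic energy between the minima at the two ends of the path at B3LYP-D3(BJ)/def2-SVP in the gas phase. With the dispersion term left out I find a 41.9 kcal/mol reaction energy in electronic energy between the minima at the two ends of the path at B3LYP/def2-SVP//B3LYP-D3(BJ)/def2-SVP in the gas phase. The third level has a 46.1 kcal/mol reaction energy in electronic energy between the minima at the two ends of the path at M06-2X/def2-TZVP//B3LYP-D3(BJ)/def2-SVP in the gas phase.

Then the shifts, in the same order. For the dispersion term: at B3LYP-D3(BJ)/def2-SVP, in electronic energy, the D3(BJ) dispersion term lowers the barrier, counted from the minimum at the reactant end of the path, by 1.5 kcal/mol. For the third level: in electronic energy in the gas phase, the change from B3LYP-D3(BJ)/def2-SVP to M06-2X/def2-TZVP//B3LYP-D3(BJ)/def2-SVP raises the barrier, counted from the minimum at the reactant end of the path, by 12.3 kcal/mol.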